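Let us put the two molecules on the board: the formyl member `C[C@@]12C[C@](C)(C=O)[C@@H](C=N1)N=N2` and the methoxymethyl member `COC[C@@]1(C)C[C@]2(C)N=C[C@H]1N=N2`. We number the reacting atoms on the first of them, `C[C@]1(C=O)C[C@:8]2(C)[N:4]=[CH:9][C@H:3]1[N:6]=[N:7]2`, and the second carries the same numbers. Two nitrogens, N6 and N7, are joined by a double bond and bridge C3 and C8. C8 carries a methyl group, C3 carries a hydrogen, and N4 is double-bonded to C9. All of this is common to both members. The one change sits on the ring carbon bonded to C3, a quaternary carbon that also bears a methyl group. There we find either the formyl group or the methoxymethyl group. The varied group therefore stands on no reacting atom, but on a neighbour of one.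

The step itself is `C[C@]1(C=O)C[C@:8]2(C)[N:4]=[CH:9][C@H:3]1[N:6]=[N:7]2>>C[C@]1(C=O)C[C:8](C)=[N:4][CH:9]=[CH:3]1.[N:6]#[N:7]`. Two bonds break, C8-N7 and N6-C3, and N7-N6 becomes the triple bond of dinitrogen. In the ring that remains, C8-N4 rises to a double bond, C3-C9 rises to a double bond, and C9-N4 drops to a single bond.

What should the change do? The forecaster reasoned that neither group stood on a reacting atom and that neither would conjugate with the developing pi system. It expected the formyl group to pull electron density from the carbon next to C3. That should give the formyl member the slightly higher barrier. The forecaster judged the methoxymethyl group to be essentially an alkyl-like spectator. The forecaster concluded that the two barriers would be the same and guessed a figure for the gap between them.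

Barriers are counted from the reactant at its lowest located minimum; unless something else is named they are given in electronic energy, in the gas phase, at ωB97M-V/def2-TZVP//B3LYP-D3(BJ)/def2-SVP. On the two members side by side: the blind forecast that the two barriers would come out about the same does not hold: the barrier in electronic energy above the reactant at its lowest located minimum at ωB97M-V/def2-TZVP//B3LYP-D3(BJ)/def2-SVP in the gas phase for the methoxymethyl member, 11.9 kcal/mol, is higher than that for the formyl member, 10.2 kcal/mol. The blind forecast of 0.5 kcal/mol for the gap between the two barriers in electronic energy above the reactant at its lowest located minimum at ωB97M-V/def2-TZVP//B3LYP-D3(BJ)/def2-SVP in the gas phase came out 1.2 kcal/mol too small. From the formyl member to the methoxymethyl member, the barrier in electronic energy above the reactant at its lowest located minimum at ωB97M-V/def2-TZVP//B3LYP-D3(BJ)/def2-SVP in the gas phase of the methoxymethyl member lies 1.7 kcal/mol above that of the formyl member.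

Now we go to the transition state of each member and take the bonds one at a time. By bond order is meant the Wiberg bond order in the IAO basis, by charge the IAO charge, at B3LYP-D3(BJ)/def2-SVP. The varied group stands on the carbon bonded to C3. The bond to ask about next is N6-C3, and its partner in breaking is C8-N7. How do these two compare inside each saddle point? N6-C3 and C8-N7 are about equally far along at the transition state of the formyl member, and N6-C3 and C8-N7 are about equally far along at the transition state of the methoxymethyl member. And between the members, what of these bonds and of the charges on C8, N7, N6 and C3? The two members are about the same in the share of its change in bond order that C8-N7 has made, the share of its change in bond order that N6-C3 has made, the charge on C8, the charge on N7, the charge on N6 and the charge on C3, all at the transition state. Where on the path do the saddle points stand? The transition state is early in both members.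

Where does the step end? Each organic product is a six-membered ring, `CC1=NC=C[C@@](C)(C=O)C1` for the formyl member and `COC[C@]1(C)C=CN=C(C)C1` for the methoxymethyl member, beside a molecule of dinitrogen. The reaction energy in electronic energy between the separate, relaxed molecules of the two sides at ωB97M-V/def2-TZVP//B3LYP-D3(BJ)/def2-SVP in the gas phase for the formyl member, -37.2 kcal/mol, is lower than that for the methoxymethyl member, -35.3 kcal/mol. For comparison, we write one last pair of barriers on the board: the barrier in electronic energy above the reactant at its lowest located minimum at B3LYP-D3(BJ)/def2-SVP in the gas phase for the formyl member, 6.9 kcal/mol, is lower than that for the methoxymethyl member, 8.2 kcal/mol.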